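The question is how high the barrier of the step below lies, how long its two forming bonds are at the transition state, and where on the path that transition state stands.

The forecaster could see the structures, the bonds that change, the level and the medium, and it could see no number of the calculation. The reaction is `C[C:7](C)=[S+:4][O-:3].CC(C)[C:2]#[C:6]C>>CC(C)[C:2]1=[C:6](C)[O:3][S:4][C:7]1(C)C`. As drawn, from left to right, this step is a 1,3-dipolar cycloaddition of a sulfine (a thiocarbonyl oxide) to an alkyne. Partner A is `C[C:7](C)=[S+:4][O-:3]`, which bears O3, S4 and C7, and partner B is `C[C:6]#[C:2]C(C)C`, which bears C2 and C6.

In partner A, C7 carries two methyl groups and is doubly bonded to S4, and S4 is singly bonded to O3. As drawn, S4 has a formal positive charge and O3 a formal negative charge. In partner B, C2 carries an isopropyl group and C6 a methyl group, and a triple bond joins C2 to C6, so both ends of the triple bond bear alkyl groups. Each new bond joins an atom of partner A to an atom of partner B: C7-C2 forms, and O3-C6 forms. C7-S4 drops to a single bond, and C2 and C6 are joined by a double bond in the product. S4 stays bonded to both O3 and C7 there. The product ring holds five atoms: C2, C6, O3, S4 and C7.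

From these structures the forecaster built its estimate of the barrier. The forecaster reasoned that the contact of C7 with C2 would push the barrier up because both atoms carried substituents. It argued that an alkyne with only alkyl groups would bring a weak electronic driving force. It expected the linear frame of the alkyne to need bending at both ends. The forecaster concluded that these points should lead to its figure for the barrier.

The forecaster then turned to the forming bonds. The forecaster reasoned that C7 would be the more polarizable terminus and would commit earlier. It expected C7-C2 to be the shorter of the two forming bonds at the saddle point. It reasoned that O3 would stay further out because it was hard and bound to sulfur.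

The place of the saddle point on the path was its last question. The forecaster reasoned that forming two sigma bonds at the cost of one alkyne pi bond would release energy. It concluded that this release and its barrier figure should place the saddle point central on the path.

Now to the calculation. The optimised saddle point has a single imaginary frequency of 412i cm-1. Along the path the bonds change in one stage. At the transition state the reacting atoms form a ring of five atoms.

The frontier orbitals of the two molecules come before the energies. Between the partners, the gap from the HOMO of partner B to the LUMO of partner A at B3LYP-D3(BJ)/def2-SVP, 5.0 eV, is smaller than the gap from the HOMO of partner A to the LUMO of partner B at B3LYP-D3(BJ)/def2-SVP, 7.6 eV.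

For the energies, the level is ωB97M-V/def2-TZVP//B3LYP-D3(BJ)/def2-SVP in the gas phase and the energies are given in electronic energy, unless something else is named; a barrier is counted from the separated molecules. Over the whole step the calculation gives a reaction energy of -44.5 kcal/mol in electronic energy between the separate, relaxed molecules of the two sides at ωB97M-V/def2-TZVP//B3LYP-D3(BJ)/def2-SVP in the gas phase.

The climb comes in two figures. One of them is a barrier in electronic energy above the separated molecules at B3LYP-D3(BJ)/def2-SVP in the gas phase that comes to 15.2 kcal/mol. Split into its parts, the 15.7 kcal/mol of electronic energy to distort partner A, the 13.6 kcal/mol of electronic energy to distort partner B and the electronic interaction energy of -14.1 kcal/mol between them add up to the barrier of 15.2 kcal/mol in electronic energy above the separated molecules at B3LYP-D3(BJ)/def2-SVP in the gas phase. The figure the question asks for is a barrier in electronic energy above the separated molecules at ωB97M-V/def2-TZVP//B3LYP-D3(BJ)/def2-SVP in the gas phase that comes to 24.8 kcal/mol. The blind forecast of 22.0 kcal/mol for the barrier in electronic energy above the separated molecules at ωB97M-V/def2-TZVP//B3LYP-D3(BJ)/def2-SVP in the gas phase came out 2.8 kcal/mol too low.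

Next come the forming bonds. The saddle point has a C7-C2 distance of 2.26 Å at the transition state. The forecast of 2.20 Å for C7-C2 came out 0.06 Å too short, which counts as a hit. The other forming bond appears as an O3-C6 distance of 2.15 Å. The forecast of 2.45 Å for O3-C6 came out 0.30 Å too long. The guess that C7-C2 would be the shorter forming bond at the saddle point does not hold: O3-C6 is the shorter. The ring of the product closes with a C7-C2 distance of 1.53 Å at the product end of the path and an O3-C6 distance of 1.37 Å.

The last question needs a measure of bonding along the path. The charges are IAO charges and the bond orders are of Wiberg's kind, in the IAO basis, at B3LYP-D3(BJ)/def2-SVP. The saddle point carries C7-C2 with a bond order of 0.33 at the transition state and O3-C6 with a bond order of 0.29. The three bonds that lose computed order stand at C7-S4 with a bond order of 1.29, S4-O3 (drawn as a single bond on both sides) with a bond order of 1.13 and C2-C6 with a bond order of 2.40. On the way there, O3 goes from -0.81 e on O3 at the reactant end of the path to -0.72 e on O3 at the transition state. The two forming bonds can also be put on a common scale. C7-C2 stands at 34% of its change in bond order, and O3-C6 stands at 27% of its change in bond order. The same point has a synchronicity of 0.89 at the transition state. The two forming bonds have made 31% of their change in bond order on average at the transition state. The blind forecast that the transition state would be central does not hold: the saddle point is early.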